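`C=[C:4](C)[NH:5][NH:11][NH2:9]>>C=[C:4](C)[NH2:9].[H]/[N:5]=[N:11]\[H]` is the first reaction. `[H]/N=[C:8](/[C:10](=O)O)[C:12](N)=[CH2:1]>>N=[C:8]=[C:12](N)[CH2:1][C:10](=O)O` is the second reaction. Do their two barriers keep their order and their distance from each other on the way from electronic energy to free energy?

I leave that question open and start with the structures. I take the first reaction and read its reactant, `C=[C:4](C)[NH:5][NH:11][NH2:9]`. C4 is the inner carbon of a propene unit. It carries a double bond to a terminal methylene group, a methyl group and one nitrogen. That nitrogen is N5. N5 is bonded to N11, and N11 is bonded to N9, the amino end. I have a chain of three nitrogens hanging on an alkene carbon, and every nitrogen in it bears hydrogen.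

Now the changes. C4-N9 forms. N5-C4 breaks. N11-N9 breaks. N5-N11 rises to a double bond. I count them: one bond forms, two bonds break, one bond goes up in order. The reacting atoms are C4, N5, N11 and N9, and at the transition state they form a ring of four atoms. C4 gives up N5 and takes N9 in its place. I check the products. `C=[C:4](C)[NH2:9]` keeps the methylene group and the methyl group, and C4 now bears the amino group of N9. `[H]/[N:5]=[N:11]\[H]` is N5 and N11 joined by a double bond, with one hydrogen on each. Every nitrogen keeps the hydrogens it had. The carbon skeleton is untouched. What is new at the end is a nitrogen-nitrogen double bond and a separate two-nitrogen molecule.

On to the second reaction and its reactant, `[H]/N=[C:8](/[C:10](=O)O)[C:12](N)=[CH2:1]`. C8 is an imine carbon, doubly bonded to a nitrogen that bears one hydrogen. C8 also carries two carbon groups. One is C10, the carbon of a carboxylic acid group. The other is C12, which bears an amino group and a double bond to the methylene carbon C1.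

The changes here. C1-C10 forms. C10-C8 breaks. C12-C8 rises to a double bond. C1-C12 drops to a single bond. My count: one bond forms, one bond breaks, two bonds change their order. The reacting atoms are C1, C12, C8 and C10, and at the transition state they form a ring of four atoms. The carboxylic acid group leaves C8 and arrives on C1. I check the product, `N=[C:8]=[C:12](N)[CH2:1][C:10](=O)O`. C8 now holds two double bonds, one to the nitrogen and one to C12. C1 is a saturated methylene carbon between C12 and C10. What is new is that pair of adjoining double bonds and an acid group on a saturated carbon. It is still a single molecule.

I set the drawings side by side. Alike: each reactant has a terminal methylene group on an alkene carbon that bears a nitrogen. Each saddle point has a ring of four reacting atoms. In each, one group changes its point of attachment. Unlike: one ring holds three nitrogens and one carbon, the other holds four carbons. In one reactant the methylene group stands aside, in the other it is a reacting atom. Oxygen appears in one molecule alone. The two differ in much. On the count of molecules and on hydrogen, the first reaction turns one molecule into two, the second reaction one into one; in neither is a hydrogen among the atoms whose bonds form or break.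

Now I need energies, and I fix the convention before I read any.

Each barrier is counted from the minimum at the reactant end of the path; all stand at ωB97M-V/def2-TZVP on geometries from B3LYP-D3(BJ)/def2-SVP in the gas phase. The frequencies at B3LYP-D3(BJ)/def2-SVP give the zero-point and thermal terms; the temperature is 298.15 K. From electronic energy to free energy, the first reaction's barrier in kcal/mol reads 73.6, 71.2 (zero-point energy added), 70.9 (enthalpy), 72.0 (free energy, harmonic, 1 atm), 71.8 (free energy, low modes after Grimme, 1 M). The barrier of the second reaction, kind by kind, in kcal/mol: 74.2 (electronic energy), 71.0 (with zero-point energy), 71.1 (enthalpy), 71.3 (free energy, harmonic, 1 atm), 71.0 (free energy, low modes after Grimme, 1 M).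

I go through the steps one at a time. What does zero-point energy do to each barrier? Zero-point energy shifts the second reaction's barrier by -3.2 kcal/mol and the first reaction's by -2.4 kcal/mol; 0.8 kcal/mol lies between the two steps, and the lower one is the second reaction's. And the step from enthalpy to free energy? From enthalpy to free energy (harmonic, 1 atm) the first reaction's barrier shifts by +1.1 kcal/mol and the second's by +0.2 kcal/mol: the two steps are about the same.

Where does each zero-point step stand among computed reactions of its own kind? The first reaction's zero-point step, -2.4 kcal/mol, lies between the first and the last tenth of the 1,588 computed reactions in which one molecule ends as more: median -4.2 kcal/mol, first and last tenth -6.1 kcal/mol and -2.3 kcal/mol. The second reaction's zero-point step, -3.2 kcal/mol, lies between the first and the last tenth of the 5,363 computed reactions in which one molecule stays one: median -2.2 kcal/mol, first and last tenth -3.9 kcal/mol and -0.9 kcal/mol.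

One step remains, the change of standard state. A move of the standard state from 1 atm to 1 M changes neither free-energy barrier: one species goes in and one saddle point comes out in each reaction.

I return to my opening question. The calculation finds that in electronic energy the two barriers lie within 1.0 kcal/mol of each other; in free energy (low modes after Grimme, 1 M) the first reaction's is the higher by 0.8 kcal/mol.

How does this pair stand among pairs of its kind? Against the run of pairs of this kind, of which 66 in 100 show it, the reaction whose molecule ends as more does not have the lower zero-point step.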